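Let us put the step on the board: `c1(ccc(C2CCN(c3ccc(cc3)CNC(=O)c3c4c[c:7](ccn4nc3CC)[Cl:8])CC2)cc1)OC(F)(F)F.c1c[n-:1]nc1>>c1ccn[n:1]1-[c:7]1ccn2nc(c(c2c1)C(=O)NCc1ccc(cc1)N1CCC(CC1)c1ccc(cc1)OC(F)(F)F)CC.[Cl-:8]`.

Here is the forecaster's first thought: the ring bearing C7 should be only moderately activated. The forecaster reasoned that the bridgehead nitrogen and the fused pyrazole would make that ring somewhat electron-poor. The forecaster argued that attack at C7 would push negative charge onto the neighbouring ring carbons and toward the carbon carrying the amide group, and that the amide carbonyl would offer some remote stabilisation. The forecaster judged pyrazolide a delocalised and fairly weak nucleophile. The forecaster pictured the partners strongly bound in the gas phase, perhaps through contacts with the amide hydrogen or ring hydrogens. Part of that binding would have to be given up to reach C7, and that should add to the barrier. The forecaster reasoned that disruption of the aromatic ring would be costly, and it concluded that these costs would fix the barrier. The forecaster argued that the nitrogen must be well engaged at C7 before chloride could depart. It expected C7-N1 at the saddle to be longer than the final bond, and it expected C7-Cl8 to be clearly stretched from its length in the reactant.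

Now let us read the drawing by itself. The substrate is a fused bicycle of a five-membered and a six-membered ring. The five-membered ring bears an ethyl group and the amide group. That second ring carries Cl8 on C7. N1 is a ring nitrogen of the pyrazolide and bears its formal negative charge. C7-N1 forms and C7-Cl8 breaks, and chloride is the second product.

The change drawn is an attack by an anionic nucleophile at a halogen-bearing aromatic carbon.

The coordinates and energies were taken from OrbMol v2, a neural network potential.

One convention for the board: gas-phase electronic energy is meant, measured from the two partners' complex.

How high is the saddle point? The calculation finds a barrier of 12.0 kcal/mol. The blind guess of 24.0 kcal/mol for the barrier proved 12.0 kcal/mol too high. For the step as a whole we read a reaction energy of -45.2 kcal/mol from the first minimum to the last, the products lying together as one complex. The start is one located arrangement of the partners, in one conformer, which need not be the lowest.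

Now we take the two bonds, picture by picture. GFN2-xTB gave charges and Wiberg bond orders. For the bond to the pyrazolide, the product has C7-N1 at 1.41 Å at the product end of the path, and the saddle point has C7-N1 measuring 1.96 Å in the transition structure. The guess of 1.82 Å for C7-N1 lay 0.14 Å too short. In that same picture we read a bond order of 0.39 for C7-N1.

On the chlorine side, the reactant has C7-Cl8 measuring 1.73 Å at the start of the path. The saddle point carries a bond order of 0.93 for C7-Cl8 at the saddle, with a C7-Cl8 distance of 1.77 Å at the saddle. The guess of 2.08 Å for C7-Cl8 proved 0.31 Å too long. The potential approximates ωB97M-V/def2-TZVPD. The energy of the saddle point was lowered by three tenths of a kcal/mol, a correction fitted to DFT on related steps.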